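Which bonds change in `C/C(c1ccncc1)=[C:8]1\[CH2:5][C:2](=O)[O:4]1>>CC(c1ccncc1)=[C:8]=[O:4].O=[C:2]=[CH2:5]`, and what barrier does this step have in two kinds of calculation?

In the reactant `C/C(c1ccncc1)=[C:8]1\[CH2:5][C:2](=O)[O:4]1`, C8 carries an exocyclic double bond to an unlabelled carbon, and that carbon bears a methyl group and a pyridine ring, joined through the ring carbon opposite the nitrogen. C2 bears a carbonyl oxygen, and C5 is a methylene group with two hydrogens. O4 is the ring oxygen, with single bonds to C2 and C8. The reactant is a lactone with a four-membered ring. That ring runs from C2 to C5, on to C8, on to O4 and back to C2. As drawn, from left to right, this step is a [2+2] cycloreversion of a 4-alkylidene beta-lactone to two ketenes.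

The four ring bonds make two pairs that face each other across the ring. C5-C8 and C2-O4 are one pair, and both break. C5-C2 and O4-C8 are the other pair, and each rises to a double bond. The drawn structures mark no bond as newly formed between atoms that were apart, and one molecule gives two. In `CC(=[C:8]=[O:4])c1ccncc1`, C8 now bears O4 as a carbonyl oxygen, along with its double bond to the carbon with the methyl group and the pyridine ring. In `[CH2:5]=[C:2]=O`, C2 now bears C5 as a methylene end, along with its carbonyl oxygen.

Counted from the reactant at its lowest located minimum: electronic energies, gas phase, geometries from B3LYP-D3(BJ)/def2-SVP throughout. The barrier of this step: 46.5 kcal/mol at B3LYP-D3(BJ)/def2-SVP; 48.8 kcal/mol at ωB97M-V/def2-TZVP; the move, +2.3 kcal/mol. The 55 steps of its class computed alike show +2.0 kcal/mol in the median for that change, eight of ten between +0.8 kcal/mol and +3.6 kcal/mol: this step lies inside that span. What to allow for on a next step of this class computed alike: 1.6 kcal/mol around the barrier at B3LYP-D3(BJ)/def2-SVP with the class's median added, as in eight of ten or more of these steps. On this step itself 46.5 kcal/mol with the median added gives 48.5 kcal/mol, 0.3 kcal/mol from the 48.8 kcal/mol at ωB97M-V/def2-TZVP: within that allowance; taken as it is, the barrier at B3LYP-D3(BJ)/def2-SVP misses that at ωB97M-V/def2-TZVP by 2.3 kcal/mol; this step is one of the 55 steps counted.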